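`COC(=O)c1ccc([C:8]2=[C:4](Cl)[CH2:2][C:1](=[O:7])[CH2:9]2)cc1`

A chlorine atom sits on C4, and a benzene ring carrying a methyl ester group in the para position sits on C8; C4 and C8 stand next to the methylene carbons C2 and C9 in the reaction as drawn, `COC(=O)c1ccc([C:8]2=[C:4](Cl)[CH2:2][C:1](=[O:7])[CH2:9]2)cc1>>COC(=O)c1ccc([C:8]([C:4](Cl)=[CH2:2])=[CH2:9])cc1.[C-:1]#[O+:7]`.

The step drawn here, read from left to right, is a cheletropic loss of carbon monoxide from a cyclic ketone to a diene.

What is the molecule on the left? It is `COC(=O)c1ccc([C:8]2=[C:4](Cl)[CH2:2][C:1](=[O:7])[CH2:9]2)cc1`, a cyclic ketone with a five-membered ring. Its carbonyl carbon C1 is double-bonded to O7 and single-bonded to C2 and C9. C2 is bonded to C4, C9 is bonded to C8, and the double bond of the ring joins C4 and C8.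

What stands on the right? There are two molecules. One is the open-chain diene `[CH2:2]=[C:4](Cl)[C:8](=[CH2:9])c1ccc(C(=O)OC)cc1`, a chain running C2, C4, C8, C9, with C2 and C9 as its two methylene ends and C4 and C8 as its inner carbons. The other is `[C-:1]#[O+:7]`, which holds C1 and O7, with a formal negative charge on C1 and a formal positive charge on O7.

Which bonds are gone? Two bonds break, C2-C1 and C9-C1, and these are the two ring bonds of C1.

Which bonds are new? No pair of atoms that stands apart on the left is bonded on the right. The new bonds of the drawing are new in their order: C2-C4 rises to a double bond, and C8-C9 rises to a double bond. C4-C8 drops to a single bond. C1-O7, a double bond in the ketone, rises to a triple bond.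

A reaction energy is the difference between the separate, relaxed molecules of the two sides; all energies are electronic energies in the gas phase; one set of geometries, optimised at B3LYP-D3(BJ)/def2-SVP, serves both levels. At B3LYP/def2-SVP this step's reaction energy is 29.6 kcal/mol; at B3LYP-D3(BJ)/def2-SVP it is 32.6 kcal/mol, a shift of +3.0 kcal/mol. Within the class, over 454 counted steps, the median shift is +3.7 kcal/mol and eight of ten fall between +2.7 kcal/mol and +4.2 kcal/mol; this step, one of those counted, lies inside that span. Given a further step of the class, add 3.7 kcal/mol to its reaction energy at B3LYP/def2-SVP to estimate the one at B3LYP-D3(BJ)/def2-SVP, give or take 1.0 kcal/mol (how far the span above reaches from its median); it is the shift's spread that the margin measures: how near either level comes to the true value is another matter. Worked on this step, 29.6 kcal/mol plus 3.7 kcal/mol makes 33.3 kcal/mol; the calculation at B3LYP-D3(BJ)/def2-SVP has 32.6 kcal/mol; 0.7 kcal/mol apart, inside the margin. This step's reaction energy is better taken from ωB97M-V/def2-TZVP, which on the same geometries gives +25.7 kcal/mol.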